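The methyl member: `C[C:2]1=[C:3](C)[C@@H:5](C)[C:9]1=O>>C[C:2](/[C:3](C)=[CH:5]/C)=[C:9]=O`. The fluoro member: `C[C:2]1=[C:3](C)[C@@H:5](F)[C:9]1=O>>C[C:2](/[C:3](C)=[CH:5]/F)=[C:9]=O`. Taken from left to right as drawn, each of the two reactions is an electrocyclic ring opening of a cyclobutenone to a vinylketene.

Both reactions carry a methyl group on C2, another on C3 and the oxygen on C9, on the left-hand and the right-hand side alike. On the left-hand side of each stands a four-membered ring of C2, C3, C5 and C9, a ketone with a double bond between C2 and C3. On the right-hand side stands an open chain, the vinylketene. C9-C5 breaks, and the ring is gone. C9-C2 rises to a double bond, which makes the ketene end of the chain. C3-C5 rises to a double bond, and C2-C3 drops to a single bond. The one group that changes is on C5: a methyl group in the methyl member, a fluorine atom in the fluoro member. On both sides it sits right on an atom whose bonds change: a ring carbon on the left, a carbon of the new C3-C5 double bond on the right.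

For both members the reaction energy is taken between the reactant and the product, each at its lowest located minimum, right-hand side less left-hand side; neither the kind of energy nor the level changes: each number is an electronic reaction energy at B3LYP-D3(BJ)/def2-SVP; reactants and products keep their gas-phase structures, and the solvent model is applied to these in a single-point calculation; reaction energies are ranked with their signs, the more negative being the lower, and not ranked at 1.0 kcal/mol or less apart. In the gas phase, 3.6 kcal/mol is computed as the reaction energy of the methyl member, 4.1 kcal/mol as that of the fluoro member, 0.5 kcal/mol from each other: no lower member is named. Taken in a conductor-like polarizable continuum model of acetonitrile, the reaction energy is 6.2 kcal/mol in the methyl member's case and 7.5 kcal/mol in the fluoro member's: a difference of 1.3 kcal/mol, and the methyl member lies lower. On paper, the fluoro member's reaction forwards and the methyl member's backwards add up to an exchange, whose energy is the fluoro member's reaction energy less the methyl member's. Putting the conductor-like model of acetonitrile in place of the gas phase shifts the methyl member's reaction energy by +2.6 kcal/mol and the fluoro member's by +3.4 kcal/mol; the difference reads +0.5 kcal/mol in the gas phase and +1.3 kcal/mol in the conductor-like model of acetonitrile and so changes by 0.8 kcal/mol. In this class, where 275 pairs of 256 reactions are counted, a pair's difference changes by a median of 0.5 kcal/mol, against 1.8 kcal/mol for a reaction energy alone, both as sizes; in eight pairs out of ten the change is 1.0 kcal/mol or less; a lower member can be named in the gas phase in 198 pairs: in the conductor-like model of acetonitrile the same member is lower in 184, the other in none, and the call is too close in 14; the pairs counted for the class include this pair. In the case of one more pair from this class, the difference in the conductor-like model of acetonitrile can be put equal to the one in the gas phase, a rule that is off by 1.0 kcal/mol or less eight times out of ten; of the 198 ranked pairs the ranking survives in 184; single reaction energies are shifted at least twice as much, 1.8 kcal/mol against 0.5 kcal/mol in the median; the accuracy of the continuum model is not what these counts test. Carried over unchanged, this pair's difference would be off by 0.8 kcal/mol, within the 1.0 kcal/mol allowed; in the gas phase no lower member can be named, while in the conductor-like model of acetonitrile the methyl member lies lower.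

How often such an estimate holds was counted on some computed cases of the class; for further cases it may hold less often.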